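`CC(C)Cc1ccc(-[c:7]2[n:2][n:9][n:5](C)[n:6]2)o1`

A furan ring is attached to C7 of the tetrazole, and a methyl group is attached to N5. The furan ring also carries an isobutyl chain, at the carbon on its far side from C7. The tetrazole is a five-membered ring. Its ring atoms are C7, N2, N9, N5 and N6. The step is drawn as `CC(C)Cc1ccc(-[c:7]2[n:2][n:9][n:5](C)[n:6]2)o1>>CC(C)Cc1ccc([C:7]#[N+:6][N-:5]C)o1.[N:2]#[N:9]`. The step drawn here, read from left to right, is a loss of dinitrogen from a 2,5-disubstituted tetrazole to a nitrile imine. Two ring bonds break, C7-N2 and N5-N9, and N2 and N9 leave as dinitrogen. The drawn nitrile imine has a triple bond between C7 and N6, a formal positive charge on N6 and a formal negative charge on N5, which also keeps the methyl group.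

From the structures one would expect a single smooth stage through one transition state. The forecaster reasoned that N5-N9 was the weaker of the two breaking bonds. It thought that stretching N5-N9 would let N2 and N9 begin to resemble dinitrogen. It expected N5-N9 to run ahead and C7-N2 to break later in the same motion. The forecaster reasoned that the departing dinitrogen would repay part of the cost of opening the ring, so the transition state should lie near the middle of the path. The forecaster guessed a height for the barrier from that balance.

For the path itself, barriers are counted from the minimum at the reactant end of the path; unless something else is named they are given in electronic energy, in the gas phase, at B3LYP-D3(BJ)/def2-SVP. By bond order is meant the Wiberg bond order in the IAO basis, by charge the IAO charge. The atoms to watch are C7, N2, N5 and N9, and at 3% of the stretch of the path in which the bonds change the electronic energy at B3LYP-D3(BJ)/def2-SVP in the gas phase is 10.3 kcal/mol above the minimum at the reactant end of the path, with C7-N2 at 1.38 Å (bond order 1.25), N5-N9 at 1.44 Å (1.17).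

Where does the transition state lie? The transition state comes at 52% of the stretch of the path in which the bonds change. The blind forecast that the transition state would be central does not hold: judged by how far the bond changes have come at the transition state, 66% on average (under 40% early, over 60% late), the transition state is late; the per cent of the stretch says where it lies on the way, which is another measure.

How high is the climb to it? The calculation gives a barrier of 50.8 kcal/mol in electronic energy above the minimum at the reactant end of the path at ωB97M-V/def2-TZVP//B3LYP-D3(BJ)/def2-SVP in the gas phase. Beside it stands a barrier of 43.4 kcal/mol in electronic energy above the minimum at the reactant end of the path at B3LYP-D3(BJ)/def2-SVP in the gas phase. The blind forecast of 40.0 kcal/mol for the barrier in electronic energy above the minimum at the reactant end of the path at B3LYP-D3(BJ)/def2-SVP in the gas phase lies 3.4 kcal/mol under the calculated value.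

Now the sequence of the two breaking bonds. The blind forecast that N5-N9 would change before C7-N2 along the path stays open: the calculation does not settle it. As for the shape of the path, the forecast that the path would run in one stage holds: along the path the bonds change in one stage.

Then, for C7-N2 and N5-N9, at 75% of the stretch of the path in which the bonds change the electronic energy at B3LYP-D3(BJ)/def2-SVP in the gas phase is 37.1 kcal/mol above the minimum at the reactant end of the path, with C7-N2 at 2.14 Å (bond order 0.20), N5-N9 at 2.29 Å (0.17). The point at 75% of that stretch is not the path's end: its energy stands 15.8 kcal/mol above the minimum at the product end of the path. The calculation finds a 21.3 kcal/mol reaction energy in electronic energy between the minima at the two ends of the path at B3LYP-D3(BJ)/def2-SVP in the gas phase.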